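Which bonds change in `COc1cccc([C@H:8]2[CH:9]=[CH:7][CH2:1][CH:4]=[CH:6]2)c1>>COc1cccc(-[c:8]2[cH:9][cH:7][cH:1][cH:4][cH:6]2)c1.[H][H]`, and how high is the barrier of this step?

As drawn, from left to right, this step is a loss of dihydrogen from a cyclohexa-1,4-diene to an arene.

Two bonds have to break and one has to form. The H8-C8 bond breaks, the C1-H1 bond breaks, and the new H8-H1 bond joins the two departing hydrogen atoms into the dihydrogen molecule.

To place those atoms, look at the reactant. It holds one six-membered carbon ring, with its atoms in the order C8, C9, C7, C1, C4, C6. C8 carries H8 and a phenyl ring, and that phenyl ring bears a methoxy group meta to its link with C8. C1 carries H1 and a second hydrogen atom, which has no label and stays on C1. C9, C7, C4 and C6 carry one hydrogen atom each. C8 and C1 are the two saturated ring atoms. They stand across the ring from each other, with C9 and C7 between them on one side and C6 and C4 on the other.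

The reactant's double bonds are C9-C7 and C4-C6, and these stop being localised double bonds. The four ring bonds drawn single, C8-C9, C8-C6, C7-C1 and C1-C4, gain double-bond character. What is new in the product is an arene ring made of these six carbon atoms: C8 now bears the methoxyphenyl ring as its one substituent, and C1 bears its one remaining hydrogen atom. The methoxyphenyl ring and its methoxy group take no part in these changes, and the link between that ring and C8 is a single bond on both sides as drawn.

Electronic energies in the gas phase, barriers from the reactant at its lowest located minimum; both levels on geometries from B3LYP-D3(BJ)/def2-SVP. 49.1 kcal/mol at M06-2X/def2-TZVP, 48.9 kcal/mol at ωB97M-V/def2-TZVP: this step's barrier moves by -0.2 kcal/mol between the two. Its class, 73 steps computed alike, has a median of -0.7 kcal/mol for that change, with eight of ten from -0.9 kcal/mol to -0.4 kcal/mol: this step lies over the upper end of that span. For a next step of this class computed alike: add the class's median to the barrier at M06-2X/def2-TZVP and allow for 0.3 kcal/mol: so near the sum came to the barrier at ωB97M-V/def2-TZVP in eight of ten or more of these steps. This step's own sum, 48.4 kcal/mol, misses its barrier at ωB97M-V/def2-TZVP by 0.5 kcal/mol: more than the allowance.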